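I read the drawing before anything else: `C1(=C(C(OC2CCCCC2)=O)C(c2[c:9](nc[nH]2)[Cl:3])C(C(=O)OC2CCCCC2)=C(N1)C)C.C[NH:7]C>>C1(C)=C(C(C(C(=O)OC2CCCCC2)=C(C)N1)c1[nH]cn[c:9]1[NH+:7](C)C)C(=O)OC1CCCCC1.[Cl-:3]`. C9 is part of a five-membered ring with two nitrogens, and it bears Cl3. One neighbour of C9 is the ring nitrogen without a hydrogen. The other neighbour is the ring carbon that carries a six-membered ring with one nitrogen. That six-membered ring holds two ester groups, each with a cyclohexyl group on oxygen. The attacking atom is N7, which bears two methyl groups and one hydrogen. On the product side N7 keeps that hydrogen and carries a positive charge, and Cl3 stands alone as chloride. C9-N7 forms. C9-Cl3 breaks. As drawn, the step is an attack of a neutral amine at a heteroaryl carbon that carries chlorine.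

I have three questions. How high is the saddle point? What happens to that height when I change the kind of energy? From which zero do I count it?

Now I need numbers. For all that comes, values are gas-phase electronic energy, counted from the separate molecules, where nothing else is named. The origin of both geometries and energies is a neural network potential, OrbMol v2. This step has a barrier that comes to 35.7 kcal/mol above the separated molecules, in electronic energy. I take that as my reference. The path started from one starting conformer.

Next I change the kind of energy. The barrier measured from the separate molecules rises by 13.5 kcal/mol once free energy (low modes after Grimme, at 298 K and 1 atm) replaces electronic energy. The step now has a barrier that comes to 49.2 kcal/mol above the separated molecules, in free energy. In the treatment of low modes after Grimme, each vibration's entropy lies between that of a harmonic oscillator and that of a free rotor, the softer vibrations closer to the rotor, while zero-point energy and enthalpy stay harmonic.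

Now the zero. Two partners give me two candidates for it. Counting from the partners' complex instead of the separate molecules puts 9.9 kcal/mol on the electronic barrier. The step then has a barrier that comes to 45.6 kcal/mol above the two partners' complex, in electronic energy. Beside it I place a barrier that comes to 45.8 kcal/mol above the two partners' complex, in free energy.

Where does the step lead? The step has a reaction energy that comes to -16.9 kcal/mol from start to end of the path, where the products stay together as an ion pair (the zero here is the complex, not the isolated molecules), in electronic energy. The potential imitates ωB97M-V in def2-TZVPD. One shift fitted to DFT on similar steps lowered the energy of the saddle point by three tenths of a kcal/mol.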